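Let me read the drawing first. The reaction with the 1,3-dioxolan-2-yl group is `CC(=O)[CH:7]=[N+:2]=[N-:3].C1COC([C:1]#[CH:9])O1>>CC(=O)[C@@H:7]1[N:2]=[N:3][C:1](C2OCCO2)=[CH:9]1`. The one with the oxazol-2-yl group is `CC(=O)[CH:7]=[N+:2]=[N-:3].c1coc([C:1]#[CH:9])n1>>CC(=O)[C@@H:7]1[N:2]=[N:3][C:1](c2ncco2)=[CH:9]1`. The diazo carbon C7 carries an acetyl group and one hydrogen. N2 sits next to it, and N3 stands at the end of the chain. The alkyne has C9, with its hydrogen, and C1, which bears the group I am changing. That is the one difference. It sits directly on an atom that gains a bond. Two bonds form: C7-C9 and N3-C1. C7-N2 drops to a single bond, and C9-C1 is drawn double in the product. A ring of five atoms closes.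

Now to what one would expect from these two groups. From the structures one would expect the 1,3-dioxolan-2-yl group to act like a slightly polar alkyl group, with no pi system to share with the triple bond. The forecaster expected the oxazol-2-yl ring to conjugate with the alkyne and lower its empty orbital. It reasoned that this ring should also spread the charge and radical character gathering at C1. The forecaster concluded that the oxazol-2-yl member would have the lower barrier by a noticeable gap.

Here the level is ωB97M-V/def2-TZVP//B3LYP-D3(BJ)/def2-SVP in the gas phase, energies are told in electronic energy and a barrier is measured from the complex of the two partners, save where something else is named. On the order of the two members: the blind forecast that the oxazol-2-yl member would have the lower barrier does not hold: the barrier in electronic energy above the complex of the two partners at ωB97M-V/def2-TZVP//B3LYP-D3(BJ)/def2-SVP in the gas phase for the oxazol-2-yl member, 23.0 kcal/mol, is higher than that for the 1,3-dioxolan-2-yl member, 21.8 kcal/mol. The blind forecast of 2.5 kcal/mol for the gap by which the oxazol-2-yl member would lie below the other, both barriers taken in electronic energy above the complex of the two partners at ωB97M-V/def2-TZVP//B3LYP-D3(BJ)/def2-SVP in the gas phase, came out 3.7 kcal/mol too large.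

I want the swap as one number. In the calculation, the barrier in electronic energy above the complex of the two partners at ωB97M-V/def2-TZVP//B3LYP-D3(BJ)/def2-SVP in the gas phase of the 1,3-dioxolan-2-yl member lies 1.2 kcal/mol below that of the oxazol-2-yl member.

I commit to that and go to the transition states, one member beside the other. The changed group stands on C1. The bond to ask about is N3-C1. N3-C1 at the transition state of the 1,3-dioxolan-2-yl member, 2.25 Å, is shorter than that bond at the transition state of the oxazol-2-yl member, 2.36 Å. Now the other new bond, C7-C9. C7-C9 at the transition state of the oxazol-2-yl member, 2.15 Å, is shorter than that bond at the transition state of the 1,3-dioxolan-2-yl member, 2.20 Å.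

Lengths are one view. Next I ask how far each bond has come. For that, the bond orders are of Wiberg's kind, in the IAO basis, at B3LYP-D3(BJ)/def2-SVP. The two members are about the same in the share of its change in bond order that C7-C9 has made and the share of its change in bond order that N3-C1 has made, all at the transition state. Along the path, the transition state is early in both members.

Now I go to the far end of each path. The reaction energy in electronic energy between the minima at the two ends of the path at ωB97M-V/def2-TZVP//B3LYP-D3(BJ)/def2-SVP in the gas phase for the oxazol-2-yl member, -44.9 kcal/mol, is higher than that for the 1,3-dioxolan-2-yl member, -46.2 kcal/mol.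

One more look at the two barriers, this time from the method that made the geometries. I note a barrier for the 1,3-dioxolan-2-yl member of 20.3 kcal/mol in electronic energy above the complex of the two partners at B3LYP-D3(BJ)/def2-SVP in the gas phase. Beside it I put a barrier for the oxazol-2-yl member of 21.8 kcal/mol in electronic energy above the complex of the two partners at B3LYP-D3(BJ)/def2-SVP in the gas phase.

I return to the bond on the changed carbon. And the N3-C1 distance at the transition state beside the barrier?

In this pair the lower barrier in electronic energy above the complex of the two partners at ωB97M-V/def2-TZVP//B3LYP-D3(BJ)/def2-SVP in the gas phase goes with the shorter N3-C1 distance at the transition state.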